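How high is the barrier of this step, when one saddle point seems to carry several different numbers?

Start with the drawing: `O=[C:7]1[CH:4]=[C:5](c2ncco2)[C@@H:1]1F>>O=[C:7]=[CH:4]/[C:5](c1ncco1)=[CH:1]/F`. The left side holds a four-membered ring. C7 carries the carbonyl oxygen, C1 carries the fluorine, and C5 carries the oxazole ring. C4 bears a hydrogen and sits between C7 and C5. Reading across the arrow, C7-C1 breaks, C7-C4 rises to a double bond, C5-C1 rises to a double bond and C4-C5 drops to a single bond.

The step drawn here, read from left to right, is an electrocyclic ring opening of a cyclobutenone to a vinylketene.

Let us begin with what the structures alone suggested to a forecaster. The forecaster reasoned that losing the four-membered ring would favour the open form. It reasoned that a conjugated chain from the ketene through C4 and C5 to C1 would help as well. The forecaster thought a ketene would be a less comfortable carbonyl than a cyclic enone. The forecaster judged that the lost carbon-carbon bond would be only partly repaid by the new double bond. The oxazole ring on C5 should help the open form a little. The forecaster expected the fluorine on C1 to swing outward, and it expected that motion to ease the barrier compared with a bare methylene end. The oxazole ring should also ease the barrier somewhat. The forecaster expected a barrier somewhat below that of an unsubstituted cyclobutenone, and it expected a reaction energy slightly on the uphill side.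

Now we can turn to the energies. What follows is electronic energy at ωB97M-V/def2-TZVP on geometries from B3LYP-D3(BJ)/def2-SVP in the gas phase wherever nothing else is named, with each barrier counted from the reactant at its lowest located minimum. In the calculation the saddle point carries a 26.0 kcal/mol barrier in electronic energy above the reactant at its lowest located minimum at ωB97M-V/def2-TZVP//B3LYP-D3(BJ)/def2-SVP in the gas phase. On the barrier, the blind forecast of 27.0 kcal/mol for the barrier in electronic energy above the reactant at its lowest located minimum at ωB97M-V/def2-TZVP//B3LYP-D3(BJ)/def2-SVP in the gas phase came out 1.0 kcal/mol too high, which counts as a hit.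

Your several numbers begin here, with one saddle point and a new kind of energy each time. With zero-point energy included, the saddle point stands at a 24.2 kcal/mol barrier in electronic energy with zero-point energy above the reactant at its lowest located minimum at ωB97M-V/def2-TZVP//B3LYP-D3(BJ)/def2-SVP in the gas phase. Enthalpy comes next, with a 24.2 kcal/mol barrier in enthalpy above the reactant at its lowest located minimum at ωB97M-V/def2-TZVP//B3LYP-D3(BJ)/def2-SVP in the gas phase. Harmonic free energy brings a 24.3 kcal/mol barrier in free energy (harmonic, 1 atm) above the reactant at its lowest located minimum at ωB97M-V/def2-TZVP//B3LYP-D3(BJ)/def2-SVP in the gas phase. Treating the low modes after Grimme brings a 24.2 kcal/mol barrier in free energy (low modes after Grimme, 1 atm) above the reactant at its lowest located minimum at ωB97M-V/def2-TZVP//B3LYP-D3(BJ)/def2-SVP in the gas phase.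

For a free energy of a dissolved species, the standard state is the reference concentration at which each species is counted, in place of a reference pressure. On that footing the harmonic treatment shows a 24.3 kcal/mol barrier in free energy (harmonic, 1 M) above the reactant at its lowest located minimum at ωB97M-V/def2-TZVP//B3LYP-D3(BJ)/def2-SVP in the gas phase. The Grimme treatment, on the same footing, shows a 24.2 kcal/mol barrier in free energy (low modes after Grimme, 1 M) above the reactant at its lowest located minimum at ωB97M-V/def2-TZVP//B3LYP-D3(BJ)/def2-SVP in the gas phase.

That leaves the place where the step leads. The path ends with a reaction energy in electronic energy between the minima at the two ends of the path at ωB97M-V/def2-TZVP//B3LYP-D3(BJ)/def2-SVP in the gas phase that comes to 0.1 kcal/mol. The other level gives a reaction energy in electronic energy between the minima at the two ends of the path at B3LYP-D3(BJ)/def2-SVP in the gas phase that comes to -2.9 kcal/mol. The separate molecules give a reaction energy in electronic energy between the separate, relaxed molecules of the two sides at ωB97M-V/def2-TZVP//B3LYP-D3(BJ)/def2-SVP in the gas phase that comes to 0.2 kcal/mol. The blind forecast of 4.0 kcal/mol for the reaction energy in electronic energy between the separate, relaxed molecules of the two sides at ωB97M-V/def2-TZVP//B3LYP-D3(BJ)/def2-SVP in the gas phase came out 3.8 kcal/mol too high.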